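Start with the drawing. The phenylsulfonyl member is `O=S(=O)(c1ccccc1)[C:3]([CH:5]=[CH2:4])=[CH2:2].FC[CH:8]=[O:9]>>O=S(=O)(c1ccccc1)[C:3]1=[CH:5][CH2:4][C@@H:8](CF)[O:9][CH2:2]1`, and the bromo member is `Br[C:3]([CH:5]=[CH2:4])=[CH2:2].FC[CH:8]=[O:9]>>FC[C@H:8]1[CH2:4][CH:5]=[C:3](Br)[CH2:2][O:9]1`. Both dienes meet the same aldehyde, `[O:9]=[CH:8]CF`, whose carbon C8 carries a fluoromethyl group and whose oxygen is O9. Two bonds form, C4-C8 and C2-O9, and the drawn product has a ring of six atoms. On paper C8-O9 drops to a single bond, C3-C2 and C4-C5 drop to single bonds, and C5-C3 rises to a double bond.

The two members differ in one place: the group on C3. In one it is a bromine atom, in the other a phenylsulfonyl group joined through sulfur. C3 forms neither new bond. It sits next to C2, which bonds to O9, and two bonds away from C4, which bonds to C8.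

From the structures one would expect this group to matter. The forecaster reasoned that the electron-poor aldehyde would pull electrons from the diene. It expected positive character to gather over C2, C3 and C5, with the group on C3 at the centre. The forecaster argued that a bromine atom would support that positive character through a lone pair, but was probably mistaken, since an allyl cation carries its charge on the end carbons, here C2 and C5, and the bromine sits on the middle carbon. It thought that a phenylsulfonyl group would withdraw electrons and offer no such support. The forecaster concluded that the bromo member would have the lower barrier, and it guessed a size for the gap.

The setting, unless another is named: electronic energy, ωB97M-V/def2-TZVP//B3LYP-D3(BJ)/def2-SVP, the gas phase, with a barrier measured from the separated molecules. On the ordering of the two members, the blind forecast that the bromo member would have the lower barrier does not hold: the barrier in electronic energy above the separated molecules at ωB97M-V/def2-TZVP//B3LYP-D3(BJ)/def2-SVP in the gas phase for the phenylsulfonyl member, 17.2 kcal/mol, is lower than that for the bromo member, 23.3 kcal/mol. The blind forecast of 3.0 kcal/mol for the gap by which the bromo member would lie below the other, both barriers taken in electronic energy above the separated molecules at ωB97M-V/def2-TZVP//B3LYP-D3(BJ)/def2-SVP in the gas phase, came out 9.1 kcal/mol too large.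

What does the swap on C3 do to the barrier? In the calculation, the barrier in electronic energy above the separated molecules at ωB97M-V/def2-TZVP//B3LYP-D3(BJ)/def2-SVP in the gas phase of the phenylsulfonyl member lies 6.1 kcal/mol below that of the bromo member.

Now to each member's transition state. For the numbers that come next, the charges are IAO charges and the bond orders are of Wiberg's kind, in the IAO basis, at B3LYP-D3(BJ)/def2-SVP. The changed group stands beside C2. The bond to look at next is therefore the one that C2 makes. In the optimised structures, C2-O9 at the transition state of the phenylsulfonyl member, 1.99 Å, is shorter than that bond at the transition state of the bromo member, 2.04 Å. And at the other end of the diene? There, C4-C8 at the transition state of the phenylsulfonyl member, 2.08 Å, is longer than that bond at the transition state of the bromo member, 2.03 Å. Along the path, the transition state is central in both members.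

The charges come next. On C2 itself, the atom beside the changed group, the charge on C2 at the transition state of the phenylsulfonyl member, -0.11 e, is more positive than that at the transition state of the bromo member, -0.14 e. Elsewhere among the reacting atoms, the two members are about the same in the charge on C4, the charge on C8 and the charge on O9, all at the transition state.

Where does the step end? With the ring closed, the reaction energy in electronic energy between the separate, relaxed molecules of the two sides at ωB97M-V/def2-TZVP//B3LYP-D3(BJ)/def2-SVP in the gas phase for the bromo member, -30.9 kcal/mol, is higher than that for the phenylsulfonyl member, -33.7 kcal/mol.

The calculation also has a second pair of barriers, where the barrier in electronic energy above the separated molecules at B3LYP-D3(BJ)/def2-SVP in the gas phase for the phenylsulfonyl member, 11.4 kcal/mol, is lower than that for the bromo member, 17.0 kcal/mol.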